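The bonds to be made, named by the atom labels of `Fc1ccc([C:9]#[N+:1][CH2-:6])cc1.C[C@H](Br)[CH:5]=[O:2]>>C[C@H](Br)[C@@H:5]1[C:9](c2ccc(F)cc2)=[N:1][CH2:6][O:2]1`, are C9-C5 and C6-O2. As drawn, from left to right, this step is a 1,3-dipolar cycloaddition of a nitrile ylide to a carbonyl group. The nitrile ylide `Fc1ccc([C:9]#[N+:1][CH2-:6])cc1` has a chain of three atoms, C9, N1 and C6. C9 carries a para-fluorophenyl ring and is triply bonded to N1, the atom with the formal positive charge; C6 is a methylene end, singly bonded to N1, with the formal negative charge. The aldehyde `C[C@H](Br)[CH:5]=[O:2]` holds its carbonyl group in C5 and O2. C5 bears one hydrogen and is joined to a stereocentre that carries bromine, a methyl group and a hydrogen. The product `C[C@H](Br)[C@H]1OCN=C1c1ccc(F)cc1` has no formal charges and contains a five-membered ring with three carbons, one nitrogen and one oxygen. In the labelled drawing `C[C@H](Br)[C@@H:5]1[C:9](c2ccc(F)cc2)=[N:1][CH2:6][O:2]1`, the order of the ring atoms is C5, C9, N1, C6, O2. No pair of atoms bonded on the reactant side is parted on the product side: C5-O2 drops to a single bond, and the carbon-nitrogen triple bond of the ylide is a double bond in the product. C5 now bears O2, C9, its hydrogen and the bromine-bearing carbon, and it is a new stereocentre, drawn with one configuration. C9 bears the para-fluorophenyl ring and no hydrogen. C6 is a methylene group between N1 and O2. Reaction energies are differences between the separate, relaxed molecules of the two sides; both levels are run on one set of geometries, from B3LYP-D3(BJ)/def2-SVP; electronic energies in the gas phase are used throughout. This step's reaction energy is -62.6 kcal/mol at M06-2X/def2-TZVP and -64.5 kcal/mol at ωB97M-V/def2-TZVP: the reaction energy shifts by -1.9 kcal/mol. For this class (51 counted steps), the median shift is -1.4 kcal/mol and eight of ten fall between -1.8 kcal/mol and -1.0 kcal/mol; this step is among those counted and lies under that span. Given a further step of the class, take 1.4 kcal/mol off its reaction energy at M06-2X/def2-TZVP to estimate the one at ωB97M-V/def2-TZVP, with a margin of 0.4 kcal/mol, as far as that span reaches from the median; it is the shift's spread that the margin measures: how near either level comes to the true value is another matter. For this step the rule yields -62.6 kcal/mol less 1.4 kcal/mol, that is -64.0 kcal/mol, where ωB97M-V/def2-TZVP gives -64.5 kcal/mol; the difference, 0.5 kcal/mol, is outside the margin.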